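Which bonds have to be made and broken in `o1[cH:7][cH:4][cH:9][cH:2]1.CC[C:1](C)=[S:6]>>CC[C@@:1]1(C)[C@H:7]2O[C@H:2]([CH:9]=[CH:4]2)[S:6]1`? Look at the labels. C7, C4, C9 and C2 are the four ring carbons of `[cH:9]1[cH:4][cH:7]o[cH:2]1`, while C1 and S6 are the two ends of the carbon-sulfur double bond in `CC[C:1](C)=[S:6]`. Two bonds form: the new bond C7-C1 and the new bond C2-S6. C1-S6 drops to a single bond. C7-C4 and C9-C2 drop to single bonds, and C4-C9 rises to a double bond. The ring oxygen stays in place as a bridge between C7 and C2, and C1, S6, C2, C9, C4 and C7 now make up a ring of six atoms. As drawn, from left to right, this step is a hetero-Diels-Alder reaction of a diene with a thiocarbonyl compound. The saddle point we are talking about is the exo one.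

Now to the real question of today. How high is this step? And when you quote "the barrier", which number do you mean?

Let us fix the ground rules: energies are given in electronic energy at ωB97M-V/def2-TZVP//B3LYP-D3(BJ)/def2-SVP in the gas phase and a barrier is counted from the separated molecules, unless something else is named. For this saddle point the calculation gives a barrier that comes to 13.0 kcal/mol in electronic energy above the separated molecules at ωB97M-V/def2-TZVP//B3LYP-D3(BJ)/def2-SVP in the gas phase.

What happens as you change the kind of energy? Take it one rung at a time. Next on the ladder stands a barrier that comes to 14.4 kcal/mol in electronic energy with zero-point energy above the separated molecules at ωB97M-V/def2-TZVP//B3LYP-D3(BJ)/def2-SVP in the gas phase. After that you meet a barrier that comes to 13.7 kcal/mol in enthalpy above the separated molecules at ωB97M-V/def2-TZVP//B3LYP-D3(BJ)/def2-SVP in the gas phase. The following rung carries a barrier that comes to 27.9 kcal/mol in free energy (harmonic, 1 atm) above the separated molecules at ωB97M-V/def2-TZVP//B3LYP-D3(BJ)/def2-SVP in the gas phase. Seen as a shift, going from electronic energy to free energy (harmonic, 1 atm) at B3LYP-D3(BJ)/def2-SVP in the gas phase raises the barrier, counted from the separated molecules, by 14.9 kcal/mol. Another treatment of the low modes yields a barrier that comes to 27.8 kcal/mol in free energy (low modes after Grimme, 1 atm) above the separated molecules at ωB97M-V/def2-TZVP//B3LYP-D3(BJ)/def2-SVP in the gas phase.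

One choice remains, the standard state. What is that? It is the fixed reference concentration at which every dissolved species is taken when its free energy is quoted. On that footing you get a barrier that comes to 26.0 kcal/mol in free energy (harmonic, 1 M) above the separated molecules at ωB97M-V/def2-TZVP//B3LYP-D3(BJ)/def2-SVP in the gas phase. The final rung holds a barrier that comes to 25.9 kcal/mol in free energy (low modes after Grimme, 1 M) above the separated molecules at ωB97M-V/def2-TZVP//B3LYP-D3(BJ)/def2-SVP in the gas phase.

Now keep the structures and change the level. What does each one give? With the saddle point and the minima on both sides kept as optimised at B3LYP-D3(BJ)/def2-SVP, the barrier in electronic energy above the separated molecules in the gas phase comes to 9.2 kcal/mol at B3LYP-D3(BJ)/def2-SVP, 9.3 kcal/mol at M06-2X/6-31G(d), 14.5 kcal/mol at ωB97X-D/6-311+G(d,p), 16.2 kcal/mol at ωB97X-D/def2-TZVP and 13.0 kcal/mol at ωB97M-V/def2-TZVP. How does each stand against the level of the geometry? Take them in turn. With B3LYP-D3(BJ)/def2-SVP as the reference, M06-2X/6-31G(d)//B3LYP-D3(BJ)/def2-SVP moves the barrier, counted from the separated molecules, by no more than 0.1 kcal/mol, in electronic energy in the gas phase: the two values count as about the same. Next, with B3LYP-D3(BJ)/def2-SVP as the reference, ωB97X-D/6-311+G(d,p)//B3LYP-D3(BJ)/def2-SVP gives a barrier, counted from the separated molecules, that is 5.3 kcal/mol higher, in electronic energy in the gas phase. Finally, with B3LYP-D3(BJ)/def2-SVP as the reference, ωB97X-D/def2-TZVP//B3LYP-D3(BJ)/def2-SVP gives a barrier, counted from the separated molecules, that is 7.0 kcal/mol higher, in electronic energy in the gas phase.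

What about a medium around the molecules? Here is the answer for the continuum models, one at a time. The barrier, counted from the separated molecules, moves by 0.1 kcal/mol on the way from the gas phase into a conductor-like polarizable continuum model of acetonitrile, at B3LYP-D3(BJ)/def2-SVP, in electronic energy: the two values count as about the same. With the other model of that medium, the barrier, counted from the separated molecules, moves by 0.5 kcal/mol on the way from the gas phase into the SMD (solvation model based on density) continuum model of acetonitrile, at B3LYP-D3(BJ)/def2-SVP, in electronic energy: the two values count as about the same. Turn to the second medium, and the barrier, counted from the separated molecules, moves by 0.1 kcal/mol on the way from the gas phase into a conductor-like polarizable continuum model of toluene, at B3LYP-D3(BJ)/def2-SVP, in electronic energy: the two values count as about the same. Its other model completes the set: the barrier, counted from the separated molecules, moves by 0.8 kcal/mol on the way from the gas phase into the SMD (solvation model based on density) continuum model of toluene, at B3LYP-D3(BJ)/def2-SVP, in electronic energy: the two values count as about the same.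

Where does the step lead? The step has a reaction energy of -2.6 kcal/mol in electronic energy between the minima at the two ends of the path at B3LYP-D3(BJ)/def2-SVP in the gas phase. The path shows a reaction energy of -8.0 kcal/mol in electronic energy between the minima at the two ends of the path at ωB97M-V/def2-TZVP//B3LYP-D3(BJ)/def2-SVP in the gas phase.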